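Notes to self on this one: go atom by atom, labels in hand.

Start at the reactant end of the path, where no bond has begun to change and the ring is still closed. The reaction as drawn: `CCOC(=O)[C:1]1=[C:6](C(=O)OC)[C:9](=[O:3])[C:7](=[O:10])[O:5]1>>CCOC(=O)[C:1]([C:6](C(=O)OC)=[C:9]=[O:3])=[O:5].[C-:7]#[O+:10]`. As drawn, from left to right, this step is a loss of carbon monoxide from a furan-2,3-dione to an alpha-oxoketene.

Walk round the ring of the reactant. It has five members: C1, C6, C9, C7 and O5. O5 is the one ring oxygen, bonded to C1 on one side and to C7 on the other. C1 and C6 share the ring's one carbon-carbon double bond. C9 is a ring carbonyl carbon carrying O3, and C7 is a second ring carbonyl carbon carrying O10. These two carbonyl carbons are bonded directly to each other, so C7 has three neighbours: O5, C9 and O10.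

Now the groups on those atoms. C1 bears an ethyl ester group, and C6 bears a methyl ester group, each attached through its own carbonyl carbon. That puts an ester group on each carbon of the ring double bond. C1 therefore has three neighbours as well: O5, C6 and the ester carbon. C9 and C7 carry nothing beyond their oxygens and their ring neighbours, and no ring atom bears a hydrogen.

Next, the bond changes, read off the two sides of the arrow. Two bonds break: O5-C7 and C7-C9. No bond forms as drawn. Both breaking bonds run to C7, so C7 leaves the ring with O10 as `[C-:7]#[O+:10]`, carbon monoxide, drawn with a formal negative charge on C7 and a formal positive charge on O10. C7-O10 rises to a triple bond.

The other product is the open chain `CCOC(=O)[C:1](=[O:5])[C:6](=[C:9]=[O:3])C(=O)OC`, and the ring is gone from it. O5 stays on C1, and O5-C1 rises to a double bond, so C1 is the oxo carbon of the product. C6-C1 drops to a single bond. C9-C6 rises to a double bond, so C6, C9 and O3 make up the ketene unit, with C9 carrying O3 on both sides of the arrow as drawn. The ester groups remain on C1 and C6 on both sides of the arrow.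

At B3LYP-D3(BJ)/def2-SVP in the gas phase: electronic energies, counted from the minimum at the reactant end of the path; a bond's progress is the share made of its change in Wiberg bond order between the path's two ends. 23.0 kcal/mol is the barrier, +11.7 kcal/mol the reaction energy. The saddle point has O5-C7 at 2.08 Å (bond order 0.24) and C7-C9 at 2.07 Å (bond order 0.37). The 158 steps of its class, computed alike, have a median of 69% for how far the two breaking bonds have come at the saddle point, and eight of ten lie between 65% and 74%; here it is 66% on the mean: this step lies at the lower edge of that span, within a point of its end. Up to a reaction energy of +18.8 kcal/mol, their median, these steps make up the less uphill half, with saddle points at a median of 67%; the other half at 72%: in this class the bonds have come less far at the saddle points of the less uphill steps; this step is of the less uphill half. Its class beside two others computed alike, in the order of their median reaction energies; each gives that median and the median of how far the bonds have come at the saddle points: 149 steps of the kind a 1,3-dipolar cycloaddition of a nitrile imine to an alkyne: -107.9 kcal/mol, 15%; 299 steps of the kind a 1,3-dipolar cycloaddition of a sulfine (a thiocarbonyl oxide) to an alkene: -30.6 kcal/mol, 37%; this step's own class, 158 steps: +18.8 kcal/mol, 69%. Over the steps of this step's class the bond in O5-C7's place is the further along at the saddle point in 78 of every 100, the one in C7-C9's place in 0; in 22 the two are level or no call can be made; in this step O5-C7 is the further along. A next step of this step's class has 5 points to allow for around the class's median: eight of ten or more of its steps keep within that; less far the less uphill that next step is. At the more reliable ωB97M-V/def2-TZVP the median reaction energy for the 1,3-dipolar cycloaddition of a sulfine to an alkene would be about -27 kcal/mol in place of -30.6 kcal/mol.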